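`[CH:5]#[N+:6][NH-:3].C[C:9](CO)=[CH2:7]`

C5-C7 and N3-C9 are the two bonds to be made in `[CH:5]#[N+:6][NH-:3].C[C:9](CO)=[CH2:7]>>C[C@@:9]1(CO)[NH:3][N:6]=[CH:5][CH2:7]1`. The step drawn here, read from left to right, is a 1,3-dipolar cycloaddition of a nitrile imine to an alkene. The nitrile imine `[CH:5]#[N+:6][NH-:3]` is a chain of three heavy atoms: C5 carries one hydrogen and a triple bond to N6, which bears the formal positive charge, and N3 carries one hydrogen and the formal negative charge. The alkene `C[C:9](CO)=[CH2:7]` has its double bond between C7, a methylene end, and C9, which bears a methyl group and a hydroxymethyl group. The product `C[C@:9]1(CO)[CH2:7][CH:5]=[N:6][NH:3]1` is an uncharged five-membered ring with two neighbouring nitrogens. No bond is lost outright on the way to it: C5-N6 drops to a double bond and C7-C9 drops to a single bond. C9 is a stereocentre as drawn, with N3, C7, the methyl group and the hydroxymethyl group as its four substituents.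

Each reaction energy is taken between the separate, relaxed molecules of the two sides; the geometries come from B3LYP-D3(BJ)/def2-SVP and stay the same at both levels; the energies are electronic, in the gas phase. For this step the calculation gives a reaction energy of -67.3 kcal/mol at M06-2X/def2-TZVP and of -70.5 kcal/mol at ωB97M-V/def2-TZVP; that is a shift of -3.2 kcal/mol. In this class, with 323 steps counted, shifts run from -4.1 kcal/mol to -2.9 kcal/mol in eight cases of ten, with a median of -3.4 kcal/mol; among those counted, this step lies inside that span. On a further step of the class, the class's rule gives that step's reaction energy at ωB97M-V/def2-TZVP as the one at M06-2X/def2-TZVP less 3.4 kcal/mol, give or take 0.7 kcal/mol, that span's farthest reach from its median; the margin is on the shift between the two levels alone, not on how accurate either level is. Worked on this step, -67.3 kcal/mol less 3.4 kcal/mol makes -70.7 kcal/mol; the calculation at ωB97M-V/def2-TZVP has -70.5 kcal/mol, a gap of 0.2 kcal/mol, inside the margin.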